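What does this molecule do in this step, bond by bond, how high is its barrier, and what can I carry over to a next step of the same class?

The groups at the reacting atoms can be read straight off the drawing: `C[Se@@:7](=[O:1])[CH2:3][CH2:5]c1ncco1>>C[Se:7][OH:1].c1coc([CH:5]=[CH2:3])n1`. The step drawn here, read from left to right, is a selenoxide syn elimination.

Take the reactant, `C[Se@@:7](=[O:1])[CH2:3][CH2:5]c1ncco1`, from the selenium end. Se7 carries three groups: a methyl group, the oxygen O1 through a double bond, and the methylene carbon C3. The selenium is a stereocentre, drawn with a defined configuration. C3 is joined to a second methylene carbon, C5. One of the two hydrogens on C5 is H5, and C5 also bears an oxazole ring. That ring has five atoms, with its nitrogen and its oxygen on either side of the carbon joined to C5. Its atoms carry no labels, and the ring stands unchanged on both sides of the arrow.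

Now the changes, one at a time. H5 passes from C5 to O1: the H5-C5 bond breaks and the H5-O1 bond forms. The C3-Se7 bond breaks as well, and this parts the selenium from the side chain. Two further bonds change order: C5-C3 rises to a double bond, and Se7-O1 drops to a single bond. At the saddle point, O1, H5, C5, C3 and Se7 form a ring of five atoms.

Two molecules come away. One is `C[Se]O`, with a new oxygen-hydrogen bond on the selenium's oxygen. The other is `C=Cc1ncco1`, whose new feature is the vinyl group on the oxazole ring.

Counted from the reactant at its lowest located minimum: electronic energies, gas phase, geometries from B3LYP-D3(BJ)/def2-SVP throughout. The barrier of this step: 15.3 kcal/mol at B3LYP-D3(BJ)/def2-SVP; 17.8 kcal/mol at B3LYP-D3(BJ)/def2-TZVP; the move, +2.5 kcal/mol. That move has a median of +2.6 kcal/mol in its class (62 steps computed alike) and runs from +1.8 kcal/mol to +3.2 kcal/mol in eight of ten: this step lies inside that span. What to allow for on a next step of this class computed alike: 0.8 kcal/mol around the barrier at B3LYP-D3(BJ)/def2-SVP with the class's median added, as in eight of ten or more of these steps. For this step too the sum came within the allowance: 17.9 kcal/mol, 0.1 kcal/mol from its barrier at B3LYP-D3(BJ)/def2-TZVP; without the median added the miss is 2.5 kcal/mol; this step is one of the 62 steps counted.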